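The forecaster's first thought on seeing `CC(=O)O/[CH:5]=[CH:9]/[CH:1]=[CH2:8].N#C[C:3](C#N)=[CH2:7]>>CC(=O)O[C@@H:5]1[CH:9]=[CH:1][CH2:8][CH2:7][C:3]1(C#N)C#N` was of a chain of four carbons adding across the double bond of the second molecule. As drawn, from left to right, this step is a Diels-Alder reaction. Partner A is `[CH2:8]=[CH:1]/[CH:9]=[CH:5]/OC(C)=O`, which bears C1, C5, C8 and C9, and partner B is `[CH2:7]=[C:3](C#N)C#N`, which bears C3 and C7. Two bonds form, C8-C7 and C5-C3, and the product is a six-membered ring with its double bond between C9 and C1. C8-C1, C9-C5 and C7-C3 drop to single bonds, and C1-C9 rises to a double bond. The acetoxy group stands on C5 and both cyano groups stand on C3.

The forecaster reasoned that the acetoxy oxygen would push electron density into the chain and concentrate it at C8. It reasoned that the two cyano groups would pull density away and leave C7 as the most reactive site. The strongest orbital interaction should therefore lie between C8 and C7, and that pair should form the closer contact at the transition state. The forecaster argued that overlap between C5 and C3 would be weaker, and that this distance should stay wider at the saddle point. The forecaster judged the two partners to be a good match of donor and acceptor, and it reasoned that this match would ease the barrier. One bond would be scarcely begun and the other short of its final length, and the forecaster concluded that the transition state would lie early.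

The energies come next, and unless the sentence names something else, read every energy as electronic energy at ωB97M-V/def2-TZVP on geometries from B3LYP-D3(BJ)/def2-SVP in the gas phase and every barrier as measured from the separated molecules. The step as a whole carries a -45.9 kcal/mol reaction energy at ωB97M-V/def2-TZVP//B3LYP-D3(BJ)/def2-SVP in the gas phase, in electronic energy, between the separate, relaxed molecules of the two sides. How high is the saddle point on the way there? Its height divides into the cost of distorting each partner and the interaction between them. The electronic distortion energy of partner B at B3LYP-D3(BJ)/def2-SVP in the gas phase, 10.0 kcal/mol, is smaller than that of partner A, 18.2 kcal/mol. The 18.2 kcal/mol of electronic energy to distort partner A, the 10.0 kcal/mol of electronic energy to distort partner B and the electronic interaction energy of -25.0 kcal/mol between them add up to the barrier of 3.2 kcal/mol in electronic energy above the separated molecules at B3LYP-D3(BJ)/def2-SVP in the gas phase. The same geometry then carries a 10.7 kcal/mol barrier at ωB97M-V/def2-TZVP//B3LYP-D3(BJ)/def2-SVP in the gas phase, in electronic energy, above the separated molecules. The blind forecast of 11.0 kcal/mol for the barrier in electronic energy above the separated molecules at ωB97M-V/def2-TZVP//B3LYP-D3(BJ)/def2-SVP in the gas phase turned out 0.3 kcal/mol too high, which counts as a hit.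

What do the two new contacts look like at that point? The optimised saddle point has C8-C7 at 2.03 Å at the transition state, and the forecast of 2.05 Å for C8-C7 turned out 0.02 Å too long, which counts as a hit. The same structure has C5-C3 at 2.75 Å; the forecast of 2.90 Å for C5-C3 turned out 0.15 Å too long, which counts as a hit. The path ends with C8-C7 at 1.53 Å at the product end of the path and C5-C3 at 1.56 Å.

The electronic structure of the saddle point comes next. By bond order is meant the Wiberg bond order in the IAO basis, by charge the IAO charge, at B3LYP-D3(BJ)/def2-SVP. A further question is how much charge has crossed from one molecule to the other. Partner A has given up 0.29 e of charge at the transition state, and partner B has taken up 0.29 e of charge at the transition state. On the carbon that bears the cyano groups, the path runs from C3 with a charge of -0.06 e at the reactant end of the path to C3 with a charge of -0.14 e at the transition state. Inside partner A, the structure has a C8-C1 bond order of 1.43, a C9-C5 bond order of 1.51 and a C1-C9 bond order of 1.35. Inside partner B, it has a C7-C3 bond order of 1.35. The new contacts come with a C8-C7 bond order of 0.49 and a C5-C3 bond order of 0.12. How far have they come on the way to the product? C8-C7 has covered 47% of the way to its product bond order, and C5-C3 has covered 13% of the way to its product bond order. On average the two forming bonds stand at 30% of their change in bond order. The pair of new bonds gives a synchronicity of 0.43 at the transition state. As for the position of the saddle point on the path, the blind forecast that the transition state would be early holds: the saddle point is early.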